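The bonds to be made and broken stand in the labelled reaction `C[N+:1](=[CH2:5])[CH-:3]/[C:6](C)=[C:10](/[N+](=O)[O-])[CH3:2]>>C[N:1]([CH3:5])/[CH:3]=[C:6](/C)[C:10]([N+](=O)[O-])=[CH2:2]`: H2-C5 forms and H2-C2 breaks. As drawn, from left to right, this step is a [1,6] shift of hydrogen from a methyl group, cis to the dipole on the far carbon of the vinyl group, to the methylene end of a vinyl azomethine ylide, giving an N-methyl-1-aminodiene. In the reactant, N1 carries a formal positive charge, a methyl group and a double bond to C5, and C3, bonded to N1, carries a formal negative charge. C3 is joined to C6, which bears a methyl group and a double bond to C10. C10 bears the nitro group and the methyl carbon C2, and H2 is one of the hydrogens on C2. Across the drawn step, C2-C10 rises to a double bond and C6-C3 rises to a double bond, while C10-C6 drops to a single bond and N1-C5 drops to a single bond. The product has no formal charge on N1 or C3, and C5 has become a methyl group on N1.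

The saddle point of this hydrogen transfer and the minima on both sides were optimised at B3LYP-D3(BJ)/def2-SVP. M06-2X/6-31G(d) and ωB97X-D/def2-SVP enter as single points on those same structures. How high is the barrier at each of the three levels? What does each level give for the step as a whole? And how far do the two single-point barriers lie from the barrier at the level of the optimisation?

For the numbers that answer these questions, unless the sentence names something else, read every energy as electronic energy at B3LYP-D3(BJ)/def2-SVP in the gas phase and every barrier as measured from the minimum at the reactant end of the path. The transfer of H2 from C2 to C5 has, in the calculation, a barrier of 4.7 kcal/mol in electronic energy above the minimum at the reactant end of the path at B3LYP-D3(BJ)/def2-SVP in the gas phase. The first single point gives a barrier of 5.6 kcal/mol in electronic energy above the minimum at the reactant end of the path at M06-2X/6-31G(d)//B3LYP-D3(BJ)/def2-SVP in the gas phase. The second single point gives a barrier of 4.3 kcal/mol in electronic energy above the minimum at the reactant end of the path at ωB97X-D/def2-SVP//B3LYP-D3(BJ)/def2-SVP in the gas phase.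

Now the two ends of the path. The step carries a reaction energy of -16.8 kcal/mol in electronic energy between the minima at the two ends of the path at B3LYP-D3(BJ)/def2-SVP in the gas phase. Next comes a reaction energy of -20.1 kcal/mol in electronic energy between the minima at the two ends of the path at M06-2X/6-31G(d)//B3LYP-D3(BJ)/def2-SVP in the gas phase. The third value is a reaction energy of -21.1 kcal/mol in electronic energy between the minima at the two ends of the path at ωB97X-D/def2-SVP//B3LYP-D3(BJ)/def2-SVP in the gas phase.

That leaves the distance between the barriers. Set against B3LYP-D3(BJ)/def2-SVP, M06-2X/6-31G(d)//B3LYP-D3(BJ)/def2-SVP moves the barrier, counted from the minimum at the reactant end of the path, by 0.9 kcal/mol: the two values count as about the same; both barriers are in electronic energy in the gas phase. For the remaining level, set against B3LYP-D3(BJ)/def2-SVP, ωB97X-D/def2-SVP//B3LYP-D3(BJ)/def2-SVP moves the barrier, counted from the minimum at the reactant end of the path, by 0.4 kcal/mol: the two values count as about the same; both barriers are in electronic energy in the gas phase.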